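What does `C1=COC1` become when its ring opens, and which bonds change?

Take the groups at the reacting atoms: the carbons carry hydrogens and nothing else, as you can read off `[CH:8]1=[CH:2][O:7][CH2:6]1>>[CH:8]([CH:2]=[O:7])=[CH2:6]`.

The step drawn here, read from left to right, is a four-electron ring opening of a 2H-oxete.

Now go round the drawn reactant atom by atom. It has four ring atoms, three carbons and one oxygen. C2 and C8 are joined by the ring's double bond, and each of these two carbons carries one hydrogen. C2 is also bonded to O7, so this alkene carbon bears the ring oxygen directly. C8 is also bonded to C6, the one saturated ring carbon, and C6 carries two hydrogens. O7 is bonded to C6 as well, which places the oxygen between C2 and C6 with two single bonds. All four ring atoms take part in the change. The molecule is neutral, and none of its atoms is drawn with a formal charge.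

Next, the changes between the two drawings. O7-C6 breaks, and this is the one bond lost in the step. With that bond gone, the ring is open, and the four atoms form a chain running C6, C8, C2, O7. O7-C2 rises to a double bond. C8-C6 rises to a double bond. C2-C8 drops to a single bond. Every hydrogen stays on the carbon that carried it in the reactant. The product `[CH2:6]=[CH:8][CH:2]=[O:7]` is an open chain with an aldehyde group at C2 and a methylene end at C6.

B3LYP-D3(BJ)/def2-SVP, gas phase, for energies, geometries and harmonic frequencies alike; in this class one molecule passes through the saddle point, and both barriers count from the reactant at its lowest located minimum.

Added here is the change in zero-point energy, the energy that a molecule's vibrations keep even at absolute zero.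

26.4 kcal/mol in electronic energy, 24.8 kcal/mol with zero-point energy: a correction of -1.6 kcal/mol.

In the 212 reactions counted for this class the median correction is -1.8 kcal/mol, four in five from -2.0 kcal/mol to -1.3 kcal/mol.

A margin of 0.5 kcal/mol around the electronic barrier less 1.8 kcal/mol took in at least four in five of these reactions: keep it for a further reaction.

26.4 kcal/mol less 1.8 kcal/mol leaves 24.6 kcal/mol; computed: 24.8 kcal/mol; the gap, 0.2 kcal/mol, lies inside the margin.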